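`[CH3:3][OH:4].Fc1cc(F)cc([N:7]=[CH2:1])c1>>[CH2:3]=[O:4].Fc1cc(F)cc([NH:7][CH3:1])c1`

`[CH3:3][OH:4].COC(=O)C[N:7]=[CH2:1]>>[CH2:3]=[O:4].COC(=O)C[NH:7][CH3:1]`

The two reactions drawn here belong to one class: read from left to right, each is an uncatalysed transfer of two hydrogens from an alcohol to an imine.

The single change between the two structures is the group on N7. In the 3,5-difluorophenyl member, N7 carries a benzene ring through a ring carbon, with fluorine at the two ring positions meta to N7. In the (methoxycarbonyl)methyl member, N7 carries a methylene carbon, which bears an ester group: a carbonyl carbon with a methoxy oxygen on it. In each member the group stands directly on N7, a reacting atom that gains a bond to hydrogen, while the fluorines and the ester group lie further off. The alcohol in both members is methanol, whose C3 bears O4, H3 and two other hydrogens, and whose O4 bears H4. The imine joins N7 by a double bond to C1, a terminal methylene carbon. Two bonds break, H3-C3 and O4-H4, and two form, H3-C1 and H4-N7. C3-O4 rises to a double bond and C1-N7 drops to a single bond. The products are formaldehyde, from C3 and O4, and a secondary amine in which N7 bears the former H4, the varied group and C1, now a methyl carbon holding the former H3.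

No structure is optimised anew for the other kind of energy: geometries and harmonic frequencies are those of B3LYP-D3(BJ)/def2-SVP; the zero of both barriers is the separated molecules; gaps of 1.0 kcal/mol or less are left uncalled; the numbers compared are barriers at B3LYP-D3(BJ)/def2-SVP in the gas phase; a free energy here means 298.15 K and an ideal gas at 1 atm for every molecule; two freely moving molecules have become one body at the saddle point, which trades translation and rotation for vibration, and the free energy counts this trade where the electronic energy does not. The barriers in electronic energy are 17.0 kcal/mol for the 3,5-difluorophenyl member and 15.2 kcal/mol for the (methoxycarbonyl)methyl member; between the two lies a gap of 1.8 kcal/mol, the (methoxycarbonyl)methyl member being the lower. The 3,5-difluorophenyl member comes to a barrier of 27.4 kcal/mol in free energy, the (methoxycarbonyl)methyl member to one of 27.1 kcal/mol; at 0.3 kcal/mol apart the two are too close to call. From electronic energy to free energy the 3,5-difluorophenyl member's barrier moves by +10.4 kcal/mol and the (methoxycarbonyl)methyl member's by +11.9 kcal/mol; taken as the (methoxycarbonyl)methyl member's barrier less the 3,5-difluorophenyl member's, the gap is -1.8 kcal/mol in electronic energy and -0.3 kcal/mol in free energy, a move of 1.5 kcal/mol. Among 166 counted pairs that 154 reactions of the class form, barriers move by 10.4 kcal/mol in the median, gaps by 0.5 kcal/mol, each taken without its sign; in eight of ten pairs the gap moves by 0.9 kcal/mol at most; counted over the 95 pairs whose gap is called in electronic energy: the same order in free energy in 77, the other order in none, too close to call in 18; the count takes in this pair too. As for a further pair of this class, take the gap in electronic energy as the estimate of the gap in free energy, usually to within 0.9 kcal/mol; against a gap's 0.5 kcal/mol, a barrier's own median move is 10.4 kcal/mol: twice as much or more; these numbers leave aside how near the harmonic treatment comes to the truth. Worked on this pair: a move of 1.5 kcal/mol, beyond the allowance of 0.9 kcal/mol; and the order that is called in electronic energy cannot be called in free energy.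

How often such an estimate holds was counted on some computed cases of the class; for further cases it may hold less often.

With the geometries unchanged, a better level, ωB97M-V/def2-TZVP, gives electronic barriers of 28.8 kcal/mol for the 3,5-difluorophenyl member and 27.5 kcal/mol for the (methoxycarbonyl)methyl member.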